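How does the azide on a pentafluorophenyl ring close onto the alkyne that carries a furan ring, and what does the step cost?

Start with the drawing, `Fc1c(F)c(F)c([N:9]=[N+:8]=[N-:4])c(F)c1F.c1coc([C:1]#[CH:6])c1>>Fc1c(F)c(F)c(-[n:9]2[n:8][n:4][cH:6][c:1]2-c2ccco2)c(F)c1F`, and look at what sits on each reacting atom. N9, at one end of the azide chain, carries the pentafluorophenyl ring, N8 stands in the middle, and N4 is the bare terminal nitrogen. On the alkyne, C1 carries the furan ring, joined through the ring carbon next to oxygen, and C6 is the terminal carbon with its hydrogen. Partner A is `[N-:4]=[N+:8]=[N:9]c1c(F)c(F)c(F)c(F)c1F`, which bears N4, N8 and N9, and partner B is `[CH:6]#[C:1]c1ccco1`, which bears C1 and C6. As drawn, from left to right, this step is a 1,3-dipolar cycloaddition of an azide to an alkyne. Two bonds form, N9-C1 and N4-C6. The product is a five-membered ring that carries the pentafluorophenyl ring and the furan ring on neighbouring atoms.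

From these structures the forecaster reasoned that the pentafluorophenyl group should lower the empty orbital of the azide and concentrate its acceptor character on N4. It reasoned that the furan ring should push density toward C6 and that the strongest pairing would lie between N4 and C6. It expected the approach of the fluorinated ring on N9 to the carbon bearing the furan ring to delay N9-C1 further. The forecaster expected N4-C6 to be shorter and further advanced than N9-C1 at the transition state. For the barrier the forecaster reasoned that the entropy lost on bringing two molecules together should add a penalty to the electronic part. It expected the pairing of an electron-poor azide with an electron-rich alkyne to take something off that part and the two neighbouring aryl groups to add to it.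

Now to the calculation. The path has a single stage, and the optimised saddle point has a single imaginary frequency of 399i cm-1. Its forming bonds show lengths of 2.34 Å for N9-C1 and 2.05 Å for N4-C6 at the transition state. Concerning the contact at N9, the forecast of 2.30 Å for N9-C1 turned out 0.04 Å too short, which counts as a hit. The forecast of 2.12 Å for N4-C6 turned out 0.07 Å too long, which counts as a hit. At the close of the path the two bonds show an N9-C1 distance of 1.37 Å at the product end of the path and an N4-C6 distance of 1.36 Å.

How far has each bond come at the saddle point? By bond order is meant the Wiberg bond order in the IAO basis, by charge the IAO charge, at B3LYP-D3(BJ)/def2-SVP. N9-C1 stands at 17% of its change in bond order at the transition state, and N4-C6 stands at 27% of its change in bond order. The blind forecast that N4-C6 would be further along than N9-C1 at the transition state has the numbers leaning in its favour: they put N4-C6 ahead, though not by enough on every measure for a firm call. On the sequence, along the path N4-C6 changes before N9-C1. On average the two forming bonds stand at 22% of their change in bond order at the transition state. The saddle point is early.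

How high is the barrier, then? Here the level is B3LYP-D3(BJ)/def2-TZVP//B3LYP-D3(BJ)/def2-SVP in the gas phase, energies are told in free energy (harmonic, 1 M) and a barrier is measured from the separated molecules, save where something else is named. The climb comes out as a 25.1 kcal/mol barrier at B3LYP-D3(BJ)/def2-TZVP//B3LYP-D3(BJ)/def2-SVP in the gas phase, in free energy (harmonic, 1 M), above the separated molecules. As for the height, the blind forecast of 27.0 kcal/mol for the barrier in free energy (harmonic, 1 M) above the separated molecules at B3LYP-D3(BJ)/def2-TZVP//B3LYP-D3(BJ)/def2-SVP in the gas phase turned out 1.9 kcal/mol too high, which counts as a hit.

What does it take to bend each partner into shape? The electronic distortion energy of partner B at B3LYP-D3(BJ)/def2-SVP in the gas phase, 7.6 kcal/mol, is smaller than that of partner A, 18.7 kcal/mol. Set against this stands an electronic interaction energy of -16.7 kcal/mol between the two distorted partners at the transition state at B3LYP-D3(BJ)/def2-SVP in the gas phase.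

Where does the step end? The calculation closes it with a -46.6 kcal/mol reaction energy at B3LYP-D3(BJ)/def2-TZVP//B3LYP-D3(BJ)/def2-SVP in the gas phase, in free energy (harmonic, 1 M), between the separate, relaxed molecules of the two sides.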